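The groups next to the metal come first, and the whole step reads `Clc1cncc(C[C:6](c2cccs2)=[O:2])c1.[RuH:4]<-1<-2<-3<-4<-56(<-[NH2:3]CC[N]6S(=O)(C)=O)<-[cH]6[cH]1[cH]5[cH]4[cH]3[cH]62>>Clc1cncc(C[C@@H:6](c2cccs2)[OH:2])c1.[Ru:4]<-1<-2<-3<-4<-56(<-[cH]7[cH]5[cH]4[cH]3[cH]2[cH]71)[N](CC[NH:3]6)S(=O)(=O)C`. At the start Ru4 holds benzene and a mesylated ethylenediamine. The diamine closes a five-membered ring with Ru4, and its far nitrogen carries the methylsulfonyl group. A neural network potential named OrbMol v2 produced energies and geometries. H4 sits on Ru4, and N3 carries H3 along with one other hydrogen. The partner is a ketone, with O2 on C6. That carbon also holds a five-membered thiophene ring and a methylene leading to a six-membered chloropyridine ring. An arrow in the drawing marks a ligand atom that lends electrons to the metal, and arrows from neighbouring carbons stand for one side-on hold. Now the moving part. What happens here is the reduction of a carbonyl group by a ruthenium hydride and the amine bound beside it. As drawn, C6-H4 and O2-H3 form while Ru4-H4 and N3-H3 break. In the product C6 carries the former H4 and O2 carries the former H3, giving a secondary alcohol, while N3 stays on Ru4 with one hydrogen. This is a single step of the cycle, from a complex treated as formed. The drawing still leaves some things open. Do the ketone and the metal complex sit apart at either end? The two drawn molecules make up one complex at the start and at the end. Which group on C6 sits against the ring on Ru4? In the arrangement computed, the aromatic ring on C6 faces the ring ligand of Ru4. Do H4 and H3 travel in one stretch or in two? The path runs through to the alcohol, and it is less sure that no ion pair, with the hydride alone moved, lies on the way behind a saddle point of its own. Now for the shape at the three points. No bond lengths are given for the start and the end, as too few were checked. That leaves the saddle point, and the question of how far along H4 and H3 are there. At the transition state C6-H4 reads 1.20 Å, and at the saddle point Ru4-H4 is 2.05 Å. O2-H3 measures 1.43 Å in the transition structure, and N3-H3 reads 1.12 Å in the transition structure. The angle Ru4-H4-C6 is 143° at the saddle point, and at the transition state the angle N3-H3-O2 comes to 168°. At the saddle point Ru4-N3 reads 2.09 Å, and O2-C6 is 1.33 Å at the transition state. At the transition state the hydride lies nearer to carbon than to the metal but still bridges both, and the proton is on the move. Next, what does the step cost? OrbMol v2 imitates ωB97M-V/def2-TZVPD; a small network trained at this level on like steps corrected its electronic energies. Zero-point energy is missing from the electronic energies, and a hydrogen moves in this step. Numbers mean gas-phase electronic energy, counted from the starting minimum. The step takes a climb of 16.1 kcal/mol to the saddle point. The start is one located arrangement of the partners, in one conformer, which need not be the lowest. Counted from the start, the final form is 4.2 kcal/mol higher, and the alcohol complex meets a return barrier of 11.9 kcal/mol.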